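Bonds to make and break in `C=CC[N+:7](=[CH2:6])[O-:2].NC(=O)[CH:4]=[CH2:8]>>C=CC[N:7]1[CH2:6][C@H:4](C(N)=O)[CH2:8][O:2]1`: C6-C4 and O2-C8 are the new bonds on the product side. The step drawn here, read from left to right, is a 1,3-dipolar cycloaddition of a nitrone to an alkene. The dipole side is `C=CC[N+:7](=[CH2:6])[O-:2]`, a nitrone: C6 is a methylene end, double-bonded to N7, and O2 is the oxygen on N7. N7 bears the formal positive charge, O2 the formal negative one, and N7 also carries an allyl group. The alkene side is `[CH2:8]=[CH:4]C(N)=O`, acrylamide: C4 bears the carbamoyl group and one hydrogen, C8 is a methylene end, and a double bond joins the two. The drawing pairs the ends like this: C6 bonds to C4, the substituted alkene carbon, and O2 bonds to C8, the unsubstituted one. C6-N7 drops to a single bond. C4-C8 drops to a single bond. Every atom of the two molecules ends up in the one product, `C=CC[N:7]1[CH2:6][C@H:4](C(N)=O)[CH2:8][O:2]1`, a ring of five atoms running N7, C6, C4, C8, O2 and back to N7. The formal charges on N7 and O2 are gone on this side: N7 is now a neutral ring nitrogen, and O2 is a ring oxygen with C8 as its new partner. C4 is drawn as a stereocentre, with a defined configuration, and it is the ring's only one.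

A single level serves throughout, B3LYP-D3(BJ)/def2-SVP in the gas phase, for geometries and harmonic frequencies too; for both reaction energies the reactant side's energy is taken off the product side's: a difference between the separate, relaxed molecules of the two sides; in this class two molecules become one; 298.15 K, every species an ideal gas at 1 atm. For this step the calculation gives a reaction energy of -33.2 kcal/mol in electronic energy and of -14.8 kcal/mol in free energy: its correction is +18.4 kcal/mol. +14.8 kcal/mol is the entropy term by itself: two freely moving molecules have become one, which trades translation and rotation for vibration; the rest of the correction, +3.6 kcal/mol, is zero-point energy and thermal enthalpy. Over all 22,021 computed steps in which two molecules become one, whatever their class, none larger than 28 non-hydrogen atoms, the corrections centre on a median of +18.1 kcal/mol, with four in five between +16.1 kcal/mol and +19.7 kcal/mol; without a class to go by, the estimate is the electronic reaction energy plus 18.1 kcal/mol, give or take 2.0 kcal/mol. The margin is too narrow for some kinds of joining, though, whose correction is only about 15 kcal/mol. Among 493 counted steps of this class the median correction is +17.5 kcal/mol; +16.6 kcal/mol to +18.5 kcal/mol holds four in five; this step's own correction lies inside that range. The reaction energy in free energy of a further step of this class is estimated by its electronic reaction energy plus 17.5 kcal/mol, the margin being 1.0 kcal/mol (how far that range reaches from its median); a margin here is on the correction alone, not on the reaction energy's own accuracy. Worked on this step, the rule by the count of molecules gives -15.1 kcal/mol; computed: -14.8 kcal/mol; 0.3 kcal/mol apart, inside the count's margin of 2.0 kcal/mol. The class's rule, worked likewise: -33.2 kcal/mol plus 17.5 kcal/mol gives -15.7 kcal/mol, 0.9 kcal/mol from the computed -14.8 kcal/mol, inside the class's margin of 1.0 kcal/mol; the nearer estimate is the coarser one.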